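`Br[c:8]1[cH:7][cH:1]o[cH:6]1.FC[CH:2]=[O:9]`

C8 of `Br[c:8]1[cH:7][cH:1]o[cH:6]1` carries the bromine and is bonded to C6, while C7, on its other side, links it to C1. C1 and C6 each carry a hydrogen, and both are bonded to the ring oxygen. In `FC[CH:2]=[O:9]` the carbonyl carbon C2 carries a hydrogen and the fluoromethyl group. The step is drawn as `Br[c:8]1[cH:7][cH:1]o[cH:6]1.FC[CH:2]=[O:9]>>FC[C@H:2]1[C@H:1]2O[C@H:6]([C:8](Br)=[CH:7]2)[O:9]1`. As drawn, from left to right, this step is a hetero-Diels-Alder reaction of a diene with a heterodienophile. Two bonds form, C1-C2 and C6-O9. In the same step C2-O9 drops to a single bond, C7-C8 rises to a double bond, and C1-C7 and C8-C6 each drop to a single bond. The bromine stays on C8 and the fluoromethyl group on C2.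

At the saddle point the reacting atoms form a ring of six atoms, and the shape is exo. That saddle point and the minima on both sides were optimised at B3LYP-D3(BJ)/def2-SVP in gas phase; every other level here is a single point on those structures. How high is the barrier at the level of the optimisation? How far does the number differ at the other levels, and what sign does the reaction energy take at each?

Unless something else is named, an energy here is an electronic energy at B3LYP-D3(BJ)/def2-SVP in the gas phase and a barrier is counted from the separated molecules. The calculation gives the step a barrier of 19.1 kcal/mol at B3LYP-D3(BJ)/def2-SVP in the gas phase, in electronic energy, above the separated molecules. With it comes a -0.3 kcal/mol reaction energy at B3LYP-D3(BJ)/def2-SVP in the gas phase, in electronic energy, between the separate, relaxed molecules of the two sides.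

The next level keeps the functional and changes the basis set. Here the step has a barrier of 22.8 kcal/mol at B3LYP-D3(BJ)/def2-TZVP//B3LYP-D3(BJ)/def2-SVP in the gas phase, in electronic energy, above the separated molecules. Beside it stands a 4.3 kcal/mol reaction energy at B3LYP-D3(BJ)/def2-TZVP//B3LYP-D3(BJ)/def2-SVP in the gas phase, in electronic energy, between the separate, relaxed molecules of the two sides. Going from B3LYP-D3(BJ)/def2-SVP to B3LYP-D3(BJ)/def2-TZVP//B3LYP-D3(BJ)/def2-SVP, in electronic energy in the gas phase, raises the barrier, counted from the separated molecules, by 3.7 kcal/mol.

A pair of levels with another functional comes next, one basis set after the other. This pair opens with a barrier of 18.3 kcal/mol at M06-2X/6-31G(d)//B3LYP-D3(BJ)/def2-SVP in the gas phase, in electronic energy, above the separated molecules. Beside it stands a -7.6 kcal/mol reaction energy at M06-2X/6-31G(d)//B3LYP-D3(BJ)/def2-SVP in the gas phase, in electronic energy, between the separate, relaxed molecules of the two sides. Going from B3LYP-D3(BJ)/def2-SVP to M06-2X/6-31G(d)//B3LYP-D3(BJ)/def2-SVP, in electronic energy in the gas phase, moves the barrier, counted from the separated molecules, by 0.8 kcal/mol: the two values count as about the same. The pair closes with a barrier of 22.2 kcal/mol at M06-2X/def2-TZVP//B3LYP-D3(BJ)/def2-SVP in the gas phase, in electronic energy, above the separated molecules. That value comes with a -2.6 kcal/mol reaction energy at M06-2X/def2-TZVP//B3LYP-D3(BJ)/def2-SVP in the gas phase, in electronic energy, between the separate, relaxed molecules of the two sides. Going from B3LYP-D3(BJ)/def2-SVP to M06-2X/def2-TZVP//B3LYP-D3(BJ)/def2-SVP, in electronic energy in the gas phase, raises the barrier, counted from the separated molecules, by 3.1 kcal/mol.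

Two levels remain, each with a functional of its own. One of them assigns the step a barrier of 21.1 kcal/mol at ωB97X-D/def2-SVP//B3LYP-D3(BJ)/def2-SVP in the gas phase, in electronic energy, above the separated molecules. It comes with a -3.8 kcal/mol reaction energy at ωB97X-D/def2-SVP//B3LYP-D3(BJ)/def2-SVP in the gas phase, in electronic energy, between the separate, relaxed molecules of the two sides. Going from B3LYP-D3(BJ)/def2-SVP to ωB97X-D/def2-SVP//B3LYP-D3(BJ)/def2-SVP, in electronic energy in the gas phase, raises the barrier, counted from the separated molecules, by 2.0 kcal/mol. The other assigns the step a barrier of 21.4 kcal/mol at ωB97M-V/def2-TZVP//B3LYP-D3(BJ)/def2-SVP in the gas phase, in electronic energy, above the separated molecules. Its companion is a -3.6 kcal/mol reaction energy at ωB97M-V/def2-TZVP//B3LYP-D3(BJ)/def2-SVP in the gas phase, in electronic energy, between the separate, relaxed molecules of the two sides. Going from B3LYP-D3(BJ)/def2-SVP to ωB97M-V/def2-TZVP//B3LYP-D3(BJ)/def2-SVP, in electronic energy in the gas phase, raises the barrier, counted from the separated molecules, by 2.3 kcal/mol.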